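Student: When someone quotes "the barrier" of this rearrangement, which number do they mean?

Tutor: Let us look at the molecule before any number. The reactant is `Br[C:1](=[CH2:7])[CH2:5][CH2:6][C:8](Br)=[CH2:2]`. C1 and C8 each carry a bromine atom, and each is doubly bonded to a terminal methylene group, C7 on one side and C2 on the other. Between C1 and C8 runs a chain of two methylene groups, C5 and C6. In the step, C7-C2 forms and C5-C6 breaks. C1-C5 rises to a double bond and so does C6-C8, while C7-C1 drops to a single bond, as does C8-C2. The product `C=C(Br)CCC(=C)Br` has the same connectivity as the reactant, with the carbon atoms in exchanged roles. At the transition state the reacting atoms form a ring of six atoms, in a chair shape.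

What is open, then? How high is the saddle point, which kind of energy is meant, and from where is the climb counted? A convention comes in here: barriers are counted from the reactant at its lowest located minimum; unless something else is named they are given in electronic energy, in the gas phase, at ωB97M-V/def2-TZVP//B3LYP-D3(BJ)/def2-SVP.

Under that convention the chair saddle point has a barrier in electronic energy above the reactant at its lowest located minimum at ωB97M-V/def2-TZVP//B3LYP-D3(BJ)/def2-SVP in the gas phase that comes to 34.6 kcal/mol. That is the bare starting number, and we now walk through the kinds of energy one at a time.

What does the vibrational ground level do? According to the frequencies, going from electronic energy to electronic energy with zero-point energy at B3LYP-D3(BJ)/def2-SVP in the gas phase moves the barrier, counted from the reactant at its lowest located minimum, by 0.1 kcal/mol, which counts as about the same. Next comes heat content: going from electronic energy to enthalpy at B3LYP-D3(BJ)/def2-SVP in the gas phase moves the barrier, counted from the reactant at its lowest located minimum, by 0.8 kcal/mol, which counts as about the same. For the free energy with every mode treated as harmonic, going from electronic energy to free energy (harmonic, 1 atm) at B3LYP-D3(BJ)/def2-SVP in the gas phase raises the barrier, counted from the reactant at its lowest located minimum, by 1.4 kcal/mol. How are the softest vibrations handled? With the alternative treatment, the calculation finds a barrier in free energy (low modes after Grimme, 1 atm) above the reactant at its lowest located minimum at ωB97M-V/def2-TZVP//B3LYP-D3(BJ)/def2-SVP in the gas phase that comes to 35.3 kcal/mol.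

Then the starting point of the count. The path that leads back from the saddle point ends in a minimum of its own, and counting from there yields a barrier in electronic energy above the minimum at the reactant end of the path at ωB97M-V/def2-TZVP//B3LYP-D3(BJ)/def2-SVP in the gas phase that comes to 34.6 kcal/mol.

Last is the standard state. For a dissolved species, the standard state of a free energy is a fixed reference concentration of one mole per litre, where a gas is referred to a fixed pressure. Referred to that concentration, the rearrangement shows a barrier in free energy (harmonic, 1 M) above the reactant at its lowest located minimum at ωB97M-V/def2-TZVP//B3LYP-D3(BJ)/def2-SVP in the gas phase that comes to 36.0 kcal/mol.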